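`O=[C:7]([CH:6]=[N+:2]=[N-:5])[CH2:1]CC(F)(F)F`

Start with C1-C6, C1-C7 and C6-N2, the bonds that have to be made and broken in this step: `O=[C:7]([CH:6]=[N+:2]=[N-:5])[CH2:1]CC(F)(F)F>>[N:5]#[N:2].O=[C:7]=[CH:6][CH2:1]CC(F)(F)F`.

The step drawn here, read from left to right, is a Wolff rearrangement.

What do you have on the left? One molecule, a diazo ketone, `[N-:5]=[N+:2]=[CH:6][C:7](=O)[CH2:1]CC(F)(F)F`. Its carbonyl carbon, C7, stands between C1 and C6. C6 bears one hydrogen and the diazo group, in which N2 is drawn as the positive nitrogen and N5 as the negative end. C1 is a methylene carbon, and a second methylene links it to the trifluoromethyl group.

What do you have on the right? Two molecules: dinitrogen, `[N:5]#[N:2]`, and a ketene, `O=[C:7]=[CH:6][CH2:1]CC(F)(F)F`. Which bond is new on this side? C1-C6 forms, and you now find C6 standing between C7 and C1. Which bonds are gone? C1-C7 breaks, leaving C7 at the end of the carbon chain, with the oxygen as its one other partner besides C6. C6-N2 breaks as well, and N2 and N5 are then a molecule of their own.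

What becomes of the bonds between atoms that remain joined? C7-C6 rises to a double bond, and the ketene carbon C7 has two double bonds, one to oxygen and one to C6. N2-N5 rises to a triple bond, and neither nitrogen carries a formal charge on the right.

Each reaction energy is the difference between the separate, relaxed molecules of the two sides: what the product side has, less what the reactant side has; geometries, harmonic frequencies and energies are all computed at B3LYP-D3(BJ)/def2-SVP in the gas phase; throughout this class one molecule becomes two; 298.15 K, every species an ideal gas at 1 atm.

A correction of -11.9 kcal/mol leads from this step's reaction energy of -20.7 kcal/mol in electronic energy to -32.6 kcal/mol in free energy.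

The entropy term alone comes to -10.2 kcal/mol: two molecules move and turn freely where one did, and what was vibration is now free motion; the rest of the correction, -1.7 kcal/mol, is zero-point energy and thermal enthalpy.

Taking every class together, over 8,144 computed steps in which one molecule becomes two, none larger than 24 non-hydrogen atoms, around a median of -15.1 kcal/mol, four in five of the corrections lie from -17.1 kcal/mol to -13.3 kcal/mol; a step of an unknown class can go by this: take 15.1 kcal/mol off its electronic reaction energy, give or take 2.0 kcal/mol. That margin comes from the steps counted, most of which lose a small molecule, and does not hold for every class: many steps that split a molecule take off about 18 kcal/mol.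

In this class by itself 110 steps are counted: a median correction of -12.7 kcal/mol, with four in five from -13.3 kcal/mol to -12.1 kcal/mol; this step lies over that range.

With the class known, take 12.7 kcal/mol off a further step's electronic reaction energy to get the one in free energy, with a margin of 0.6 kcal/mol, that range's farthest reach from its median; the two margins come from how far the corrections scatter; the error of the level itself is in neither.

On this step, by the count of molecules alone, -20.7 kcal/mol less 15.1 kcal/mol gives -35.8 kcal/mol, 3.2 kcal/mol from the computed -32.6 kcal/mol: outside the count's margin of 2.0 kcal/mol.

The class's rule, worked likewise: -20.7 kcal/mol less 12.7 kcal/mol gives -33.4 kcal/mol, 0.8 kcal/mol from the computed -32.6 kcal/mol, outside the class's margin of 0.6 kcal/mol; of the two the class's rule lands nearer. On the same geometries the more reliable ωB97M-V/def2-TZVP gives this step an electronic reaction energy of -31.6 kcal/mol.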